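`Clc1ccccc1[C:9]#[N+:8][CH-:4][C:6]1=[C:5]([CH3:10])CCC1`

A benzene ring bearing a chlorine sits on C9, the nitrile carbon of this molecule, and the chlorine stands on the ring atom next to the one bonded to C9. C9 is tied to N8, which carries a positive formal charge. N8 is bonded to C4, a carbon with one hydrogen and a negative formal charge. The reactant also holds a five-membered ring made of carbon atoms. C4 hangs on C6, a member of that ring, and C6 is joined by a double bond to its ring neighbour C5. C5 bears a methyl group, C10, and one of the three hydrogens of that methyl group is named H10. C9 carries no hydrogen in the reactant.

The reaction as drawn is `Clc1ccccc1[C:9]#[N+:8][CH-:4][C:6]1=[C:5]([CH3:10])CCC1>>Clc1ccccc1/[CH:9]=[N:8]/[CH:4]=[C:6]1/CCC[C:5]1=[CH2:10]`.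

Reading across the arrow, one bond forms and one breaks: H10-C9 forms and H10-C10 breaks. Around them, C10-C5 rises to a double bond, C6-C4 rises to a double bond, C5-C6 drops to a single bond, and N8-C9 drops from a triple to a double bond. No atom other than H10, C9 and C10 changes its neighbours as drawn. The product side shows C9 bonded to the former H10 and to the chlorine-bearing ring, and C10 has become a methylene end on C5. The step drawn here, read from left to right, is a [1,6] shift of hydrogen from a methyl group, cis to the dipole on the far carbon of the vinyl group, to the nitrile carbon of a C-vinyl nitrile ylide, giving a 2-azatriene.

Here the level is B3LYP-D3(BJ)/def2-SVP in the gas phase, energies are told in electronic energy and a barrier is measured from the minimum at the reactant end of the path, save where something else is named, and the bond orders are of Wiberg's kind, in the IAO basis.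

The atoms to watch along the path are H10, C9 and C10. 5% into the stretch of the path in which the bonds change, the electronic energy at B3LYP-D3(BJ)/def2-SVP in the gas phase stands at 5.5 kcal/mol above the minimum at the reactant end of the path; H10-C9 is 2.12 Å long (bond order 0.04), H10-C10 is 1.11 Å long (0.90).

Where do H10-C9 and H10-C10 stand at the next point on the way up? 49% into that stretch the energy stands at 9.5 kcal/mol; H10-C9 is 1.74 Å long (bond order 0.14), H10-C10 is 1.13 Å long (0.80).

The path goes on beyond the point at 49% of that stretch: the energy there is still 27.3 kcal/mol above the minimum at the product end of the path. The step as a whole has a reaction energy of -17.8 kcal/mol at B3LYP-D3(BJ)/def2-SVP in the gas phase, in electronic energy, between the minima at the two ends of the path.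

Where on the path does the transition state lie? The transition state is reached at 67% of the stretch of the path in which the bonds change.

How far have the bond changes come at that saddle point? Judged by how far the bond changes have come at the transition state, 43% on average (under 40% early, over 60% late), the transition state is central; the per cent of the stretch says where it lies on the way, which is another measure.

How high does the saddle point stand? The calculation puts the climb to it at a 12.7 kcal/mol barrier at B3LYP-D3(BJ)/def2-SVP in the gas phase, in electronic energy, above the minimum at the reactant end of the path. The same saddle point has a 15.5 kcal/mol barrier at ωB97M-V/def2-TZVP//B3LYP-D3(BJ)/def2-SVP in the gas phase, in electronic energy, above the minimum at the reactant end of the path.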